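Each end of the diene `C/C=C/C=C/C` carries a methyl group, and the aldehyde `O=CCc1ccoc1` has a methylene link between its carbonyl carbon and a furan ring. With labels on the reacting atoms, the step as drawn is `C/[CH:4]=[CH:7]/[CH:1]=[CH:2]/C.c1cc(C[CH:6]=[O:9])co1>>C[C@H:4]1[CH:7]=[CH:1][C@@H:2](C)[O:9][C@@H:6]1Cc1ccoc1`. C4 and C2 are the two carbons bearing methyl groups, while C7 and C1 are the inner carbons of the chain, each with one hydrogen. C6 is the carbonyl carbon, with the methylene link on it, and O9 is its oxygen. The furan ring holds none of the reacting atoms.

The step drawn here, read from left to right, is a hetero-Diels-Alder reaction of a diene with a heterodienophile.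

C4-C6 forms and C2-O9 forms, and the drawn product has a ring of six atoms with one oxygen in it. C6-O9 drops to a single bond, C4-C7 and C1-C2 each drop to a single bond, and C7-C1 rises to a double bond. The ring carries three groups in the end: a methyl on C4, a methyl on C2 and the furan-bearing methylene on C6.

The transition state is exo, and at the saddle point the reacting atoms form a ring of six atoms. That saddle point and the minima on both sides were optimised at B3LYP-D3(BJ)/def2-SVP, and every other level named below is a single-point energy on those structures.

What I want to know as a synthetic chemist is plain. How high is the barrier to this step, and how much does that figure depend on the level chosen? Here the level is B3LYP-D3(BJ)/def2-SVP in the gas phase, energies are told in electronic energy and a barrier is measured from the separated molecules, save where something else is named.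

What does the dispersion term do to the barrier? At B3LYP-D3(BJ)/def2-SVP, in electronic energy, the D3(BJ) dispersion term lowers the barrier, counted from the separated molecules, by 11.5 kcal/mol. And what does a move to M06-2X/6-311+G(d,p) do? With B3LYP-D3(BJ)/def2-SVP as the reference, M06-2X/6-311+G(d,p)//B3LYP-D3(BJ)/def2-SVP gives a barrier, counted from the separated molecules, that is 3.8 kcal/mol higher, in electronic energy in the gas phase.

Now the barriers themselves. Keeping the structures of the saddle point and of the minima on both sides as B3LYP-D3(BJ)/def2-SVP gave them, the barrier in electronic energy above the separated molecules in the gas phase is 18.3 kcal/mol at B3LYP-D3(BJ)/def2-SVP, 29.8 kcal/mol at B3LYP/def2-SVP and 22.1 kcal/mol at M06-2X/6-311+G(d,p).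

That leaves the step as a whole, from the open molecules to the closed ring. The calculation puts it at a reaction energy of -24.7 kcal/mol between the separate, relaxed molecules of the two sides, in electronic energy at B3LYP-D3(BJ)/def2-SVP in the gas phase. The next figure for the same step is a reaction energy of -15.2 kcal/mol between the separate, relaxed molecules of the two sides, in electronic energy at B3LYP/def2-SVP//B3LYP-D3(BJ)/def2-SVP in the gas phase. The third figure is a reaction energy of -27.9 kcal/mol between the separate, relaxed molecules of the two sides, in electronic energy at M06-2X/6-311+G(d,p)//B3LYP-D3(BJ)/def2-SVP in the gas phase.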